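In `OC[O:4][CH2:1][NH:3][CH3:7]>>OC[O:4][CH3:7].[NH:3]=[CH2:1]` the reactant is an open, uncharged chain of six heavy atoms with no ring and no double bond as drawn. C1 is a methylene carbon with a heteroatom on each side, O4 on one and N3 on the other. N3 is a secondary amine nitrogen: it carries C1, one hydrogen and the methyl carbon C7, which sits at one end of the chain and bears three hydrogens. O4 is an ether oxygen, joined to C1 and to a second methylene carbon. That second methylene carbon bears a free hydroxyl group at the other end of the chain, and none of the bonds of this hydroxymethyl group changes in this step. A class means here the same pattern of bonds that form, break or change their order, between the same elements; its members are steps of two public data sets, computed anew. Four atoms do the work: C1, N3, C7 and O4. The methyl carbon changes partners. C7-N3 breaks and C7-O4 forms, which carries C7 from the nitrogen over to the oxygen. In the same step C1-O4 breaks, and the chain comes apart into two molecules. C1-N3 rises to a double bond. The hydrogen on N3 stays on N3, and the two hydrogens on C1 stay on C1. At the saddle point the reacting atoms form a ring of four atoms, in the order C1, N3, C7, O4. The products are methoxymethanol `[CH3:7][O:4]CO`, whose new bond joins O4 to the methyl carbon C7, and methanimine `[CH2:1]=[NH:3]`, whose new feature is the double bond between C1 and N3, with two hydrogens on C1 and one on N3. Geometries from B3LYP-D3(BJ)/def2-SVP; on them electronic energies in the gas phase, barriers from the minimum at the reactant end of the path. From B3LYP/def2-SVP to B3LYP-D3(BJ)/def2-SVP this step's barrier goes from 97.2 kcal/mol to 96.0 kcal/mol: by -1.2 kcal/mol. That move has a median of -0.3 kcal/mol in its class (143 steps computed alike) and runs from -1.0 kcal/mol to +0.3 kcal/mol in eight of ten: this step lies under the lower end of that span. A small median move, -0.3 kcal/mol: what counts on a next step of this class computed alike is the allowance, 0.7 kcal/mol around the barrier at B3LYP/def2-SVP with the median added: it held in eight of ten or more of these steps. For this step the sum did not come within the allowance: 96.9 kcal/mol, 0.9 kcal/mol from its barrier at B3LYP-D3(BJ)/def2-SVP; with nothing added the two barriers lie 1.2 kcal/mol apart; this step is one of the 143 steps counted.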